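Two starting structures, `C=C/[CH:7]=[N+:1](/C)[CH2-:5]` and `CCOC[C:9]#[CH:8]`, can meet in two orientations, and the orientations differ in which carbon finds which partner. In the nitrogen compound, three atoms form the reacting chain: C5, N1 and C7. N1 carries a formal positive charge and C5 a formal negative charge. C5 is a methylene end with no substituent, C7 bears a vinyl group, and N1 bears a methyl group. In the other molecule a triple bond joins C8, which bears a hydrogen, to C9, which bears the ethoxymethyl group. Both molecules enter whole, and no atom leaves. Each end of the chain must bond to one carbon of the triple bond, and there are exactly two ways to pair them. On the substituted carbon at unsubstituted carbon path, C9 meets the unsubstituted end C5: C5-C9 forms, C7-C8 forms, and the product is `C=C[C@H:7]1[CH:8]=[C:9](COCC)[CH2:5][N:1]1C`. On the substituted carbon at substituted carbon path, C9 meets the substituted end C7: C7-C9 forms, C5-C8 forms, and the product is `C=C[C@@H:7]1[C:9](COCC)=[CH:8][CH2:5][N:1]1C`. Each product holds a five-membered ring with one nitrogen and one carbon-carbon double bond, and the vinyl group stays on the ring. On both paths C7-N1 drops to a single bond, and C8-C9 goes from a triple bond to a double bond. The two products differ in the place of the ethoxymethyl group on the ring. What are the lengths of the new bonds at each transition state? How high is each barrier, and how far apart do the two barriers stand? At the transition state of each path the reacting atoms form a ring of five atoms. The pairing of C9 with C5 has lengths of 2.50 Å for C7-C8 and 2.39 Å for C5-C9 at the transition state of the substituted carbon at unsubstituted carbon path. The pairing of C9 with C7 has lengths of 2.64 Å for C7-C9 and 2.34 Å for C5-C8 at the transition state of the substituted carbon at substituted carbon path. The question of height comes next. Unless something else is named, barriers are counted from the separated molecules and given in electronic energy, in the gas phase, at ωB97M-V/def2-TZVP//B3LYP-D3(BJ)/def2-SVP. For this pair of barriers, going from the substituted carbon at substituted carbon path to the substituted carbon at unsubstituted carbon path raises the barrier in electronic energy above the separated molecules at ωB97M-V/def2-TZVP//B3LYP-D3(BJ)/def2-SVP in the gas phase by 1.1 kcal/mol, from -0.2 kcal/mol to 0.9 kcal/mol. The substituted carbon at substituted carbon path is favoured over the substituted carbon at unsubstituted carbon path, of the paths computed. What separates the two transition states? Bond progress and atomic charge are the next things to examine. By bond order is meant the Wiberg bond order in the IAO basis, by charge the IAO charge, at B3LYP-D3(BJ)/def2-SVP. Where do the transition states stand on the way from the starting structures to the products? The transition state is early in both paths. Within the pairing of C9 with C5, has one new bond come further than the other? Here C5-C9 at the transition state of the substituted carbon at unsubstituted carbon path, 2.39 Å, is shorter than C7-C8, 2.50 Å, and at the transition state of the substituted carbon at unsubstituted carbon path, C5-C9 and C7-C8 are about equally far along. In the pairing of C9 with C7, C7-C9 at the transition state of the substituted carbon at substituted carbon path, 2.64 Å, is longer than C5-C8, 2.34 Å. And the charges at the transition states? The two paths are about the same in the charge on C7 and the charge on C5, all at the transition state. The atoms of the triple bond are the ones that trade partners between the paths. One path shows C9 with a charge of -0.09 e at the transition state of the substituted carbon at unsubstituted carbon path, beside C8 with a charge of -0.26 e. The other path shows C9 with a charge of -0.08 e at the transition state of the substituted carbon at substituted carbon path, beside C8 with a charge of -0.25 e. What of the two products? The reaction energy in electronic energy between the separate, relaxed molecules of the two sides at ωB97M-V/def2-TZVP//B3LYP-D3(BJ)/def2-SVP in the gas phase on the substituted carbon at substituted carbon path, -83.4 kcal/mol, and that on the substituted carbon at unsubstituted carbon path, -83.0 kcal/mol, are about the same. As a last comparison, the barrier in electronic energy above the separated molecules at B3LYP-D3(BJ)/def2-SVP in the gas phase on the substituted carbon at substituted carbon path, -2.8 kcal/mol, is lower than that on the substituted carbon at unsubstituted carbon path, -1.0 kcal/mol.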